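Seen cold, the structures would first draw the eye to a sulfur flanked by two unlike carbons, one carrying a methyl group, the other a plain methylene. The step as drawn: `C[C@H:9]1[CH:2]=[C:4](C2CCCC2)[CH2:5][S:1]1(=O)=O>>C/[CH:9]=[CH:2]\[C:4](C1CCCC1)=[CH2:5].O=[S:1]=O`. As drawn, from left to right, this step is a cheletropic loss of sulfur dioxide from a 3-sulfolene to a diene.

Reading the drawing: the ring has five atoms, S1, C9, C2, C4 and C5. S1 carries two oxygens and is bonded to C9 and C5. C9 holds the methyl group, C4 holds the cyclopentyl group, and the ring double bond lies between C2 and C4. On the product side S1 has left with its two oxygens, so C9-S1 and C5-S1 both break. C2-C4 drops to a single bond, while C9-C2 and C4-C5 each rise to a double bond.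

Now the reasoning from those structures alone. The forecaster reasoned that the two breaking bonds should stretch unequally. The forecaster thought that the methyl group on C9 would stabilise partial positive or radical character there. C9-S1 was expected to be the more advanced bond at the transition state. C5-S1 at the primary carbon should trail it. The forecaster concluded with a length for each bond at the transition state, the one on C9 the longer of the two. For the barrier, the forecaster reasoned that the methyl on C9 would bring it down from that of the parent ring. The forecaster thought that C4 would push electron density toward the breaking bonds. The forecaster concluded that substitution should trim the barrier. The forecaster expected a late transition state because the carbon-sulfur bonds would have to lengthen considerably before diene conjugation developed and the departing fragment flattened.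

Three things to carry forward, then: how high the barrier is, how long each carbon-sulfur bond is at the saddle point, and where that saddle point sits along the path.

On to the calculation. Unless something else is named, an energy here is an electronic energy at B3LYP-D3(BJ)/def2-TZVP on geometries from B3LYP-D3(BJ)/def2-SVP in the gas phase, and a barrier is counted from the minimum at the reactant end of the path. The path runs in one stage. For the step as drawn the calculation gives a barrier in electronic energy above the minimum at the reactant end of the path at B3LYP-D3(BJ)/def2-TZVP//B3LYP-D3(BJ)/def2-SVP in the gas phase that comes to 29.0 kcal/mol. The blind forecast of 33.0 kcal/mol for the barrier in electronic energy above the minimum at the reactant end of the path at B3LYP-D3(BJ)/def2-TZVP//B3LYP-D3(BJ)/def2-SVP in the gas phase lies 4.0 kcal/mol over the calculated value. The diene and sulfur dioxide at the far end come with a reaction energy of 9.8 kcal/mol in electronic energy between the minima at the two ends of the path at B3LYP-D3(BJ)/def2-TZVP//B3LYP-D3(BJ)/def2-SVP in the gas phase.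

Next the geometry of the two breaking bonds, one at a time. The ring has C9-S1 measuring 1.85 Å at the reactant end of the path, and the saddle point has C9-S1 measuring 2.45 Å at the transition state. The forecast of 2.45 Å for C9-S1 is exactly the calculated value and counts as a hit. Over at the methylene end, the optimised ring has C5-S1 measuring 1.83 Å at the reactant end of the path, and the saddle point has C5-S1 measuring 2.23 Å at the transition state. The forecast of 2.30 Å for C5-S1 is 0.07 Å longer than the calculated value and counts as a hit.

Now for how far the bonds have come, where by bond order is meant the Wiberg bond order in the IAO basis, by charge the IAO charge, at B3LYP-D3(BJ)/def2-SVP. The saddle point shows C9-S1 with a bond order of 0.27 at the transition state and C5-S1 with a bond order of 0.40. Side by side, the bond order of C5-S1 at the transition state, 0.40, is larger than that of C9-S1, 0.27. C9-S1 stands at 63% of its change in bond order at the transition state, and C5-S1 stands at 50% of its change in bond order. On sulfur the calculation has a charge of 1.90 e on S1 at the reactant end of the path, then a charge of 1.48 e on S1 at the transition state. The carbon frame at the saddle point has C9-C2 with a bond order of 1.40, C4-C5 with a bond order of 1.32 and C2-C4 with a bond order of 1.45.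

Last item, the position of the saddle point along the path: the two breaking bonds have made 57% of their change in bond order on average. The blind forecast that the transition state would be late does not hold: the transition state is central. This step's barrier is better taken from ωB97M-V/def2-TZVP, which on the same geometries gives 38.9 kcal/mol. For steps of this kind ωB97M-V/def2-TZVP puts the reaction energy about 6 kcal/mol higher than B3LYP-D3(BJ)/def2-TZVP does, which would make it about +16 kcal/mol for this step.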